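`C[BH-:9](C)/[O+:3]=[CH:8]/Cc1cccc(F)c1`

The bonds to be made and broken lie among four named atoms: B9, O3, C8 and H9. Read them off the reaction as drawn: `C[BH-:9](C)/[O+:3]=[CH:8]/Cc1cccc(F)c1>>C[B:9](C)[O:3][CH2:8]Cc1cccc(F)c1`. As drawn, from left to right, this step is a hydride shift from boron to carbon in the Lewis adduct of a borane and a carbonyl compound.

Which bond has to be made? H9-C8 forms. Which bond has to be broken? B9-H9 breaks. You can see that H9 stands on B9 on the left of the arrow and on C8 on the right.

What do you find at the reacting atoms of the reactant? B9 carries four bonds, to two methyl groups, to H9 and to O3, and the drawing gives it a formal negative charge. O3 carries the formal positive charge, with a single bond to B9 and a double bond to C8. And what is on C8? It bears one unnamed hydrogen of its own and a methylene group. That methylene group links C8 to a six-membered benzene ring with a fluorine atom in the meta position. As drawn, nothing changes at the methyl groups, the methylene group or the ring.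

What becomes of the double bond? C8-O3 drops to a single bond. B9-O3 is drawn as a single bond on both sides of the arrow.

What is new in the product, `C[B:9](C)[O:3][CH2:8]Cc1cccc(F)c1`? C8 now bears the former H9, its own hydrogen, the methylene group and O3. B9 now bears three groups, the two methyl groups and O3. O3 stands between B9 and C8, and both B9 and O3 are neutral as drawn.

Both barriers count from the reactant at its lowest located minimum, at B3LYP-D3(BJ)/def2-SVP in the gas phase, with geometries and harmonic frequencies of that level; in this class one molecule passes through the saddle point. Added here is the change in zero-point energy, the energy that a molecule's vibrations keep even at absolute zero. This reaction's barrier: 11.0 kcal/mol in electronic energy, 10.1 kcal/mol with zero-point energy; the correction is -0.9 kcal/mol. In the 177 reactions counted for this class the median correction is -0.9 kcal/mol, four in five from -1.2 kcal/mol to -0.7 kcal/mol. A margin of 0.3 kcal/mol around the electronic barrier less 0.9 kcal/mol took in at least four in five of these reactions: keep it for a further reaction. For this reaction the median correction gives 10.1 kcal/mol, the computed barrier 10.1 kcal/mol: a gap of 0.0 kcal/mol, inside the margin.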